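`c1ccc([C:5](=[O:2])[SiH3:8])cc1`

Start with the groups you can read off the drawing: a phenyl ring and a silyl group share one carbon, C5, and an oxygen, O2, stands on that same carbon: `c1ccc([C:5](=[O:2])[SiH3:8])cc1>>c1ccc([C:5][O:2][SiH3:8])cc1`. As drawn, from left to right, this step is a 1,2-shift of silicon from carbon to oxygen in an acylsilane.

What do you have on the left? A phenyl ring carrying a carbonyl group, with a silicon atom, Si8, on the carbonyl carbon. Count the neighbours of C5 and you find three: O2 through a double bond, Si8 through a single bond, and a ring carbon through a single bond. What does O2 carry in the reactant? Nothing beyond C5. And Si8? It has four neighbours, C5 and three hydrogens.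

Which bonds change? Three of them, all among the same three atoms, C5, O2 and Si8. Si8-O2 forms. Si8-C5 breaks. C5-O2 drops to a single bond. Now look away from those atoms for a moment: the six-membered ring is drawn the same on both sides, the bond from C5 to the ring stands on both sides, and the three silicon-hydrogen bonds stand on both sides too. Neither side of the drawing has a formal charge.

What is new on the right? The new bond is Si8-O2. O2 now bears two neighbours, C5 and Si8, through single bonds. Si8 bears O2 and its three hydrogens. C5 bears two neighbours, O2 and the ring carbon, and it has no hydrogen on it.

Geometries from B3LYP-D3(BJ)/def2-SVP; on them electronic energies in the gas phase, barriers from the reactant at its lowest located minimum. This step's barrier reads 35.0 kcal/mol at B3LYP-D3(BJ)/def2-SVP and 28.3 kcal/mol at ωB97M-V/def2-TZVP, a move by -6.7 kcal/mol. The 41 steps of its class computed alike show -6.8 kcal/mol in the median for that change, eight of ten between -7.7 kcal/mol and -6.7 kcal/mol: this step lies at the upper edge of that span. Add the class's median to a barrier at B3LYP-D3(BJ)/def2-SVP: in eight of ten or more of these steps the sum lay within 0.9 kcal/mol of the barrier at ωB97M-V/def2-TZVP; on a next step of the class allow for as much. For this step the sum is 28.2 kcal/mol and the barrier at ωB97M-V/def2-TZVP 28.3 kcal/mol: 0.1 kcal/mol apart, within the allowance; with nothing added the two barriers lie 6.7 kcal/mol apart; this step is one of the 41 steps counted.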